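What can be read off before anything is computed? The nitrone `C1CC1[N+:9](=[CH2:2])[O-:8]` carries a cyclopropyl group on N9, two hydrogens on its carbon end C2 and a formal negative charge on O8. The alkyne `FC(F)(F)[C:6]#[CH:7]` has a trifluoromethyl group on C6 and a hydrogen on the terminal carbon C7. C2 and O8 are the two ends of the three-atom unit, and C6 and C7 are the two ends of the triple bond. Two pairings are possible.

In the substituted carbon at oxygen path, C2-C7 and O8-C6 form and the ring closes to `FC(F)(F)C1=CCN(C2CC2)O1`: `C1CC1[N+:9](=[CH2:2])[O-:8].FC(F)(F)[C:6]#[CH:7]>>FC(F)(F)[C:6]1=[CH:7][CH2:2][N:9](C2CC2)[O:8]1`. In the substituted carbon at carbon path, C2-C6 and O8-C7 form and the ring closes to `FC(F)(F)C1=CON(C2CC2)C1`: `C1CC1[N+:9](=[CH2:2])[O-:8].FC(F)(F)[C:6]#[CH:7]>>FC(F)(F)[C:6]1=[CH:7][O:8][N:9](C2CC2)[CH2:2]1`. In both, C2-N9 drops to a single bond and C6-C7 drops from a triple to a double bond.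

What should decide between them? The forecaster reasoned that the compact ring on N9 and the bare C2 would discriminate weakly between the two ends, and that electronic matching would settle the outcome. It reasoned that the trifluoromethyl group would pull electron density out of C6 and leave C7 as the carbon an oxygen nucleophile would prefer. The forecaster assumed that O8 would be the nucleophilic end of the nitrone and C2 its electrophilic end. It expected that pairing these polarities would join O8 to C7 and C2 to C6. The rival pairing would put oxygen on the carbon already drained by the trifluoromethyl group and would join two electrophilic centres. The forecaster expected that the substituted carbon at carbon path would have the lower barrier. The forecaster reasoned that an inductive group would give a real but limited bias, and it guessed a figure for the gap between the two barriers.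

One convention has to stand first: the level is ωB97M-V/def2-TZVP//B3LYP-D3(BJ)/def2-SVP in the gas phase and the energies are given in electronic energy, unless something else is named; a barrier is counted from the separated molecules. On the order of the two paths, the blind forecast that the substituted carbon at carbon path would have the lower barrier holds: the barrier in electronic energy above the separated molecules at ωB97M-V/def2-TZVP//B3LYP-D3(BJ)/def2-SVP in the gas phase on the substituted carbon at oxygen path, 8.9 kcal/mol, is higher than that on the substituted carbon at carbon path, 7.4 kcal/mol. The blind forecast of 2.0 kcal/mol for the gap by which the substituted carbon at carbon path would lie below the other, both barriers taken in electronic energy above the separated molecules at ωB97M-V/def2-TZVP//B3LYP-D3(BJ)/def2-SVP in the gas phase, came out 0.5 kcal/mol too large, which counts as a hit.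

How wide is the gap itself? The barrier in electronic energy above the separated molecules at ωB97M-V/def2-TZVP//B3LYP-D3(BJ)/def2-SVP in the gas phase of the substituted carbon at oxygen path lies 1.5 kcal/mol above that of the substituted carbon at carbon path, and the substituted carbon at carbon path is favoured over the substituted carbon at oxygen path, of the paths computed.

What do the two saddle points look like? In each, the reacting atoms form a ring of five atoms, and what has to be known is where the attacking atoms stand. The optimised structure of one saddle point has C2-C7 at 2.18 Å and O8-C6 at 2.13 Å at the transition state of the substituted carbon at oxygen path. The other saddle point has C2-C6 at 2.18 Å and O8-C7 at 2.09 Å at the transition state of the substituted carbon at carbon path.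

Lengths need a second measure beside them. Bond orders are Wiberg bond orders in the IAO basis, at B3LYP-D3(BJ)/def2-SVP. How far have the forming bonds come? The mean share of their change in bond order that the two forming bonds have made at the transition state of the substituted carbon at carbon path, 30%, and that at the transition state of the substituted carbon at oxygen path, 30%, are about the same, and the transition state is early in both paths.

Do the two forming bonds keep pace within each structure? The synchronicity at the transition state of the substituted carbon at oxygen path, 0.87, is smaller than that at the transition state of the substituted carbon at carbon path, 0.94. C2-C6 and O8-C7 are about equally far along at the transition state of the substituted carbon at carbon path.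

What about the two products? Here the reaction energy in electronic energy between the separate, relaxed molecules of the two sides at ωB97M-V/def2-TZVP//B3LYP-D3(BJ)/def2-SVP in the gas phase on the substituted carbon at oxygen path, -55.6 kcal/mol, is higher than that on the substituted carbon at carbon path, -59.2 kcal/mol.

What remains is the pair of barriers at the level of the geometries: the barrier in electronic energy above the separated molecules at B3LYP-D3(BJ)/def2-SVP in the gas phase on the substituted carbon at carbon path, 2.8 kcal/mol, and that on the substituted carbon at oxygen path, 3.6 kcal/mol, are about the same.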